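The forecaster pictured a formyl group hopping across a three-carbon unit. That much can be read off the drawn reaction `C/[C:9](N)=[C:4](/O)[CH2:3][CH:5]=O>>C[C:9](N)([CH:5]=O)[C:4](O)=[CH2:3]`. In the reactant `C/[C:9](N)=[C:4](/O)[CH2:3][CH:5]=O` the aldehyde carbon C5 hangs on the methylene carbon C3. In the product `[CH2:3]=[C:4](O)[C:9](C)(N)[CH:5]=O` it sits on C9, the carbon that also carries the methyl and the amino group. So C3-C5 breaks and C9-C5 forms. C4-C9 drops to a single bond, and C3-C4 rises to a double bond. C4 keeps its hydroxyl group throughout. The reacting atoms C3, C4, C9 and C5 close a ring of four atoms at the transition state.

Now the reasoning, for my own later checking. The forecaster reasoned that the migrating carbon would have to be partly bonded to both termini at the top of the hill. It thought that a thermal shift of this kind should be costly in itself. The forecaster argued that the amino and hydroxyl groups would let the transition state take on separated charges, and it reasoned that this should make the climb cheaper than for a plain hydrocarbon. It expected a real hill to remain, since it judged a carbonyl carbon to be a poor nucleophile and a poor leaving group in neutral surroundings. For the energy balance the forecaster expected the two ends of the path to lie close to each other. The forecaster inferred that the transition state should therefore be central, with both partial bonds stretched to similar lengths. It guessed that the forming bond would be the slightly longer one, since it thought C9 the more substituted terminus.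

On to the computed saddle point, geometry before energy. The optimised structure has a C9-C5 distance of 1.99 Å at the transition state. For that new bond, the forecast of 2.22 Å for C9-C5 is 0.23 Å longer than the calculated value. The bond to the methylene carbon starts from a C3-C5 distance of 1.51 Å at the reactant end of the path, and the saddle point shows a C3-C5 distance of 2.01 Å at the transition state. The forecast of 2.15 Å for C3-C5 is 0.14 Å longer than the calculated value and counts as a hit.

The vibration that carries the system over the top has a single imaginary frequency of 810i cm-1.

How far have the bonds come at that point? A note on definitions: bond orders are Wiberg bond orders in the IAO basis and charges are IAO charges, at B3LYP-D3(BJ)/def2-SVP. At the saddle point I find a bond order of 0.44 for C9-C5 at the transition state and a bond order of 0.47 for C3-C5. The backbone has a bond order of 1.23 for C3-C4 and a bond order of 1.16 for C4-C9. In terms of progress, the two forming and breaking bonds have made 50% of their change in bond order on average. About where this places the saddle point on the path: the blind forecast that the transition state would be central holds: this is a central transition state.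

Last question: how high is the hill? Convention for the energies: barriers are counted from the minimum at the reactant end of the path; unless something else is named they are given in electronic energy, in the gas phase, at ωB97M-V/def2-TZVP//B3LYP-D3(BJ)/def2-SVP. The two ends of the path are separated by a 2.3 kcal/mol reaction energy in electronic energy between the minima at the two ends of the path at ωB97M-V/def2-TZVP//B3LYP-D3(BJ)/def2-SVP in the gas phase. The climb itself comes out as a 55.5 kcal/mol barrier in electronic energy above the minimum at the reactant end of the path at ωB97M-V/def2-TZVP//B3LYP-D3(BJ)/def2-SVP in the gas phase. Set against this number, the blind forecast of 32.0 kcal/mol for the barrier in electronic energy above the minimum at the reactant end of the path at ωB97M-V/def2-TZVP//B3LYP-D3(BJ)/def2-SVP in the gas phase lies 23.5 kcal/mol under the calculated value.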